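Let us put the reaction on the board as drawn: `N[C:8](N)=[N:2]O.C[C:4](N)=[O:6]>>C[C:4]1(N)[O:6][C:8](N)(N)[N:2]1O`. Which of the two new bonds across the ring has come further when the system stands at the transition state?

We start with the structures. On one side we have `N[C:8](N)=[N:2]O`, a carbon, C8, that carries two amino groups and a double bond to N2, and N2 in turn carries a hydroxyl group. On the other side we have `C[C:4](N)=[O:6]`, where C4 holds a methyl group, an amino group and the carbonyl oxygen O6. The product `C[C:4]1(N)[O:6][C:8](N)(N)[N:2]1O` is a four-membered ring of alternating carbons and heteroatoms. Reading forward from the drawing, C4-N2 forms and O6-C8 forms. C4-O6 drops to a single bond, and C8-N2 drops to a single bond as well. The reacting atoms form a ring of four at the transition state, carbonyl against the carbon-nitrogen double bond.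

Before we look at any number we note where the path starts: at the reactant end of the path the two partners lie side by side in one complex.

Now the bonds.

Reactant end of the path, transition state, product end: in that order, the Wiberg orders (IAO basis, at B3LYP-D3(BJ)/def2-SVP) of the bonds that change: C4-N2 0.00, 0.76, 0.94; O6-C8 0.00, 0.08, 0.81; C4-O6 1.64, 1.27, 0.92; C8-N2 1.65, 1.03, 0.91.

For the question we began with, of the bonds that form or break, C4-N2, which forms, has come furthest at the transition state, 81% of its change in bond order, and O6-C8, which forms, least, 10%. C4-N2 is the link between the carbonyl carbon and the nitrogen that bears the hydroxyl group; O6-C8 is the link between the carbonyl oxygen and the carbon with the two amino groups. How evenly do the two go? In the calculation, the synchronicity at the transition state is 0.22: it is counted only over the bonds that form or break (C4-N2 and O6-C8), not over those that only change their order, and 1 would mean that all of them have gone through the same share of their change in bond order.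

Next we ask what sits on the four atoms at the three places.

In e, and in the order reactant end of the path, transition state, product end, the labelled atoms bear these IAO charges, at B3LYP-D3(BJ)/def2-SVP: C4 0.44, 0.44, 0.41; O6 -0.51, -0.74, -0.48; C8 0.34, 0.47, 0.48; N2 -0.27, -0.19, -0.15.

O6 is the atom we look at now, the former carbonyl oxygen, bonded to C4 and on its way to becoming the ring oxygen between C4 and C8. The computed charges show that O6 is more negative at the transition state than at either end of the path: by 0.23 e than at the reactant end, by 0.26 e than at the product end. And on the other partner, which atom changes in the opposite sense? Here among the labelled atoms C8 has become more positive by 0.13 e on the way to the transition state, more than any other. C8 is the carbon flanked by its two amino nitrogens and N2, the very atom that O6 must reach to close the ring.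

What remains is the height of the climb. For this step the calculation gives a barrier of 36.9 kcal/mol in electronic energy above the separated molecules at ωB97M-V/def2-TZVP//B3LYP-D3(BJ)/def2-SVP in the gas phase.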